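`COc1ccc([N+:3]([BH3-:8])=[CH2:1])cc1`

Good morning, everyone. Look at the groups around the reacting atoms: a para-methoxyphenyl group sits on N3, the nitrogen next to both reacting atoms, boron B8 and carbon C1. Here is the step as drawn: `COc1ccc([N+:3]([BH3-:8])=[CH2:1])cc1>>COc1ccc([N:3]([BH2:8])[CH3:1])cc1`. The step drawn here, read from left to right, is a hydride shift from boron to carbon in the Lewis adduct of a borane and an imine. The step starts from the Lewis adduct of the borane and the imine, and the B-N bond stays; the saddle point and the path are computed here for that adduct alone, in the gas phase.

What do you have on the left? The molecule is `[BH3-:8][N+:3](=[CH2:1])c1ccc(OC)cc1`, neutral overall, with a formal positive charge on N3 and a formal negative charge on B8. C1 is a methylene end, joined to N3 by a double bond, and B8 carries three hydrogens, H8 among them. And on the right? The molecule is `[BH2:8][N:3]([CH3:1])c1ccc(OC)cc1`, with both formal charges gone. Here C1 is a methyl carbon, and B8 carries two hydrogens. Which bond is new? H8-C1 forms, and it gives C1 its third hydrogen. Which bond is gone? B8-H8 breaks. What becomes of the double bond between C1 and N3? C1-N3 drops to a single bond.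

The two reaction energies told here are taken between the reactant and the product, each at its lowest located minimum, as the product side's energy less the reactant side's; a single level serves throughout, B3LYP-D3(BJ)/def2-SVP in the gas phase, for geometries and harmonic frequencies too; the class is one in which one molecule becomes another. For this step the calculation gives a reaction energy of -30.4 kcal/mol in electronic energy and of -28.4 kcal/mol with zero-point energy: its correction is +2.0 kcal/mol. Every vibration keeps some energy even at absolute zero, its zero-point energy; as many molecules leave as entered, and what changes is how stiff the vibrations are. Leaving the class aside and counting all 14,077 computed steps in which one molecule becomes another, none larger than 26 non-hydrogen atoms, the middle one of the corrections is 0.0 kcal/mol; four in five stay between -0.9 kcal/mol and +1.8 kcal/mol; where no class is known, nothing is added to the electronic reaction energy; keep a margin of 1.8 kcal/mol. Set apart as this class, 90 counted steps show a median correction of +1.8 kcal/mol, with +1.1 kcal/mol to +2.8 kcal/mol for four in five; this step lies inside that range. To estimate the reaction energy with zero-point energy of a further step of this class, add 1.8 kcal/mol to its electronic reaction energy and allow 1.0 kcal/mol (how far that range reaches from its median); both margins are on the correction between the two kinds of energy, neither on the level's own error. On this step the coarser rule adds nothing: -30.4 kcal/mol against -28.4 kcal/mol computed, 2.0 kcal/mol apart, outside the coarser rule's margin of 1.8 kcal/mol. By the class's median, -30.4 kcal/mol plus 1.8 kcal/mol, the estimate for this step is -28.6 kcal/mol: a gap of 0.2 kcal/mol to the computed -28.4 kcal/mol, inside the class's margin of 1.0 kcal/mol; on this step the class's rule is the closer of the two.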